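Look at what sits on the atoms that matter in this ketone, and at what it gives: `C[C@H:8]1[CH:2]=[C:9](c2cccc(C#N)c2)[CH2:5][C:7]1=[O:6]>>C/[CH:8]=[CH:2]/[C:9](c1cccc(C#N)c1)=[CH2:5].[C-:7]#[O+:6]`. As drawn, from left to right, this step is a cheletropic loss of carbon monoxide from a cyclic ketone to a diene.

The starting material is a five-membered ring of C8, C2, C9, C5 and C7, holding one ketone and one carbon-carbon double bond. The ketone carbon C7 carries O6 and has a ring neighbour on each side. On one side stands C8, which bears a methyl group and one hydrogen; it is drawn with its configuration fixed and is the one stereocentre of the molecule. On the other side stands C5, a methylene carbon with two hydrogens and no other group. The double bond of the ring lies between these two neighbours, as C2-C9. C2 bears one hydrogen. C9 bears the aryl group, a benzene ring with a cyano group meta to the point of attachment. None of the atoms of that aryl group carries a label, and its bonds stay as drawn.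

Six bonds change, all among the five ring atoms and O6. C8-C7 breaks, and C5-C7 breaks; these are the two bonds that hold the ketone carbon in the ring. C7 now bears O6 alone, and C7-O6 rises to the triple bond of carbon monoxide, a separate molecule. C8, C2, C9 and C5 remain joined as an open chain of four carbons, the diene. C2-C9 drops to a single bond. C8-C2 rises to a double bond, drawn trans, and C8 is a stereocentre no longer. C9-C5 rises to a double bond, and C5 is now a methylene end, with the aryl group on its neighbour C9.

B3LYP-D3(BJ)/def2-SVP for energies, geometries and harmonic frequencies alike, an ideal gas at 298.15 K and 1 atm; in this class one molecule passes through the saddle point, and barriers count from the reactant at its lowest located minimum. The Gibbs free energy of activation is the electronic barrier plus the changes in zero-point energy and thermal enthalpy, plus the entropy term, which is minus the temperature times the change in entropy. This reaction's barrier: 52.5 kcal/mol in electronic energy, 49.3 kcal/mol in free energy; the correction is -3.2 kcal/mol. By itself the entropy term is -0.9 kcal/mol: on one molecule's way to the saddle point, translation and nearly all rotation stay as they were. Four in five of 383 counted reactions of the class show a correction from -3.6 kcal/mol to -2.4 kcal/mol, median -3.0 kcal/mol; here it lies inside that range. A margin of 0.6 kcal/mol around the electronic barrier less 3.0 kcal/mol took in at least four in five of these reactions: keep it for a further reaction. What the median correction gives here, 49.5 kcal/mol, misses the computed 49.3 kcal/mol by 0.2 kcal/mol: inside the margin.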